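The ring of atoms in which the bonds change lies inside this step: `C[C:5](=[O:2])[O:1][CH2:8][CH2:6]c1ccoc1>>C[C:5]([OH:2])=[O:1].c1cc([CH:6]=[CH2:8])co1`.

As drawn, from left to right, this step is an ester pyrolysis (syn elimination of an acid from a carboxylic or carbonic ester).

Which atoms make up that ring? Six of them, in the order H6, O2, C5, O1, C8, C6 and back to H6.

What is the molecule on the left? It is an ester of acetic acid. O2 is its carbonyl oxygen on C5, and O1 is the single-bonded oxygen that links C5 to the two-carbon chain of C8 and C6.

What stands on the right? Two molecules: acetic acid, and a furan that carries a vinyl group made of C6 and C8.

Which bonds are new and which are gone? H6-O2 forms, so the acid's hydroxyl group is built on O2. H6-C6 breaks, and C8-O1 breaks. C6-C8 rises to a double bond. O1-C5 rises to a double bond, and C5-O2 drops to a single bond.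

What sits at the reacting atoms? C6 is a methylene carbon that bears the furan ring, attached at a ring carbon with no bond to the ring oxygen. C8 is a methylene carbon with no substituent beyond the chain. C5 bears a methyl group.

Geometries, harmonic frequencies and energies are all computed at B3LYP-D3(BJ)/def2-SVP in the gas phase; throughout this class one molecule becomes two; both reaction energies are differences between the separate, relaxed molecules of the two sides, product side less reactant side. This step's reaction energy is 16.9 kcal/mol in electronic energy and 13.8 kcal/mol with zero-point energy: a correction of -3.1 kcal/mol. Splitting one molecule into two turns some vibrations into free motion; each vibration holds zero-point energy even at absolute zero, and the product side carries less of that energy. Over all 8,144 computed steps in which one molecule becomes two, whatever their class, none larger than 24 non-hydrogen atoms, the corrections have their median at -3.8 kcal/mol; -5.0 kcal/mol to -2.4 kcal/mol holds four in five; for a step whose class is not counted, that gives: electronic reaction energy less 3.8 kcal/mol, margin 1.4 kcal/mol. -3.0 kcal/mol is the median correction of 226 counted steps of this one class; four in five of them lie from -3.5 kcal/mol to -2.4 kcal/mol; the step told here stands inside that range. The reaction energy with zero-point energy of a further step of this class is estimated by its electronic reaction energy less 3.0 kcal/mol, the margin being 0.6 kcal/mol, that range's farthest reach from its median; such a margin covers the correction alone and says nothing of how accurate either reaction energy is. Here the rule by the count of molecules yields 13.1 kcal/mol and the calculation 13.8 kcal/mol: a gap of 0.7 kcal/mol, inside that rule's margin of 1.4 kcal/mol. By the class's median, 16.9 kcal/mol less 3.0 kcal/mol, the estimate for this step is 13.9 kcal/mol: a gap of 0.1 kcal/mol to the computed 13.8 kcal/mol, inside the class's margin of 0.6 kcal/mol; the nearer estimate is the class's.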